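`Cl[C:2]#[N+:8][N-:4]c1ccccc1.C1COC([C:3]#[N:6])O1`

Notes to self on this step. The ring to keep in view has five atoms, C2, N8, N4, C3 and N6, and the two new bonds close it. The reaction as drawn: `Cl[C:2]#[N+:8][N-:4]c1ccccc1.C1COC([C:3]#[N:6])O1>>Cl[c:2]1[n:8][n:4](-c2ccccc2)[c:3](C2OCCO2)[n:6]1`.

Left side first. `Cl[C:2]#[N+:8][N-:4]c1ccccc1` is a chain of three atoms, C2, N8 and N4. C2 carries the chlorine and is drawn with a triple bond to N8. N8 has the formal plus charge. N4 has the formal minus charge and carries the phenyl group. So the chain has C2 at one end and N4 at the other, and these are the two atoms of this partner that pick up new neighbours.

The other reactant, `[N:6]#[C:3]C1OCCO1`, brings the cyano group: C3 triple-bonded to N6, with C3 attached to the ring carbon that stands between the two oxygens. That oxygen ring is drawn the same on both sides of the arrow, and so is the phenyl group.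

Two bonds form: C2-N6 and N4-C3. They tie both ends of the chain to the two atoms of the cyano group, so a new ring closes. In `Cl[c:2]1[n:6][c:3](C2OCCO2)[n:4](-c2ccccc2)[n:8]1` the chlorine stays on C2, the phenyl group stays on N4, and the oxygen ring stays on C3. C2-N8 and N6-C3 are drawn as triple bonds on the left and stand inside the new ring on the right.

The step drawn here, read from left to right, is a 1,3-dipolar cycloaddition of a nitrile imine to a cyano group.

What stays open is the path itself, and for that I need my conventions written down. The setting, unless another is named: electronic energy, B3LYP-D3(BJ)/def2-SVP, the gas phase, with a barrier measured from the complex of the two partners. Also, by bond order is meant the Wiberg bond order in the IAO basis, by charge the IAO charge.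

Where does the transition state lie? The transition state lies at 29% of the stretch of the path in which the bonds change.

And how far along is it when judged by bond order? Early or late is judged here by the bond orders: on average the two forming bonds have come 16% of their way at the transition state (early under 40%, late over 60%), which makes it early; the place on the way, in per cent of the stretch, is a second measure.

How high does it stand? The calculation finds a barrier of 7.8 kcal/mol at B3LYP-D3(BJ)/def2-SVP in the gas phase, in electronic energy, above the complex of the two partners. Beside it goes a barrier of 9.6 kcal/mol at ωB97M-V/def2-TZVP//B3LYP-D3(BJ)/def2-SVP in the gas phase, in electronic energy, above the complex of the two partners.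

The path has a single stage.

Atoms to watch along the way: C2 with N6, and N4 with C3. 29% into the stretch of the path in which the bonds change, the electronic energy at B3LYP-D3(BJ)/def2-SVP in the gas phase stands at 7.8 kcal/mol above the complex of the two partners; C2-N6 is 2.19 Å long (bond order 0.23), N4-C3 is 2.30 Å long (0.19).

Next stop, the same two pairs of atoms, C2 with N6 and N4 with C3. 75% into that stretch the energy stands at -25.8 kcal/mol; C2-N6 is 1.55 Å long (bond order 1.00), N4-C3 is 1.80 Å long (0.79).

The path goes on beyond the point at 75% of that stretch: the energy there is still 55.0 kcal/mol above the minimum at the product end of the path. The step as drawn has a -80.8 kcal/mol reaction energy at B3LYP-D3(BJ)/def2-SVP in the gas phase, in electronic energy, between the minima at the two ends of the path.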